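In `O[CH:7]=[O:4].N/[CH:2]=[CH:9]\N>>N[C@H:2]1[C@@H:7](O)[O:4][C@H:9]1N`, the first thing a synthetic chemist reads is what sits at the reacting atoms: an amino group on each of the alkene carbons C2 and C9, and a hydroxyl group on the carbonyl carbon C7. What changes in this step is this: a carbon-carbon bond forms, a carbon-oxygen bond forms, a carbon-carbon double bond becomes a single bond and a carbon-oxygen double bond becomes a single bond; the class of this step holds steps that start from two molecules, taken from a public data set and computed anew, that share one pattern of such changes with it. In the steps of one class the same bonds change and the same ones share an atom; the members have at most 10 non-hydrogen atoms. One partner is formic acid, `[O:4]=[CH:7]O`: C7 carries one hydrogen and the hydroxyl group, and it has a double bond to the carbonyl oxygen O4. The other partner is a diaminoethene, `N/[CH:2]=[CH:9]\N`: C2 and C9 are joined by a double bond, each carries one hydrogen and one amino group, and the two amino groups are drawn cis across that double bond. Both molecules are open chains. C2-C7 forms between the alkene carbon C2 and the carbonyl carbon. C9-O4 forms between the other alkene carbon and the carbonyl oxygen. C9-C2 drops to a single bond, and C7-O4 drops to a single bond. New in the product `N[C@@H:2]1[C@H:9](N)[O:4][C@@H:7]1O` is an oxetane ring of three carbons and one oxygen. C7 now bears two oxygens, the hydroxyl group and O4; C9 bears an amino group and O4; C2 bears an amino group and C7. Measured from the separated molecules, the two barriers share one level, B3LYP-D3(BJ)/def2-SVP in the gas phase, which also gave geometries and harmonic frequencies; in this class two molecules meet at the saddle point. A barrier with zero-point energy is the electronic barrier plus the change in the energy that vibrations retain at absolute zero. This step's barrier is 30.2 kcal/mol in electronic energy and 32.0 kcal/mol with zero-point energy: a correction of +1.8 kcal/mol. 181 steps counted for the class: a median correction of +1.0 kcal/mol, four in five between +0.1 kcal/mol and +2.0 kcal/mol; this step's correction lies inside that range. To estimate a further step of this class, add 1.0 kcal/mol to its electronic barrier and expect to be within 1.0 kcal/mol, as for at least four in five counted steps. Applied here the rule yields 31.2 kcal/mol, the calculation 32.0 kcal/mol; that leaves 0.8 kcal/mol, which is inside the margin.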